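In `CC(C)([Si](C)(C)C)[CH:7]=[O+:3][BH3-:4]>>CC(C)([Si](C)(C)C)[CH2:7][O:3][BH2:4]` I have to make H4-C7 and break B4-H4. I read the left side. C7 carries one hydrogen and a carbon with two methyl groups and a trimethylsilyl group. C7 is drawn double to O3, and O3 is joined to B4, which holds H4 and two further hydrogens. O3 has a formal plus charge and B4 a formal minus charge. Now the right side. The former H4 stands on C7, C7-O3 drops to a single bond, and both formal charges are gone. B4 keeps two hydrogens. The step drawn here, read from left to right, is a hydride shift from boron to carbon in the Lewis adduct of a borane and a carbonyl compound.

I fix the structures next. The saddle point and the minima on both sides were optimised at B3LYP-D3(BJ)/def2-SVP, and every other level is a single point on those geometries. Three questions stay open. How high is the barrier at the geometry's own level? What does each other level give on those geometries? How far does each of those barriers stand from the first one?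

I need an energy now. Unless something else is named, an energy here is an electronic energy at B3LYP-D3(BJ)/def2-SVP in the gas phase, and a barrier is counted from the reactant at its lowest located minimum. The calculation gives a barrier of 15.0 kcal/mol at B3LYP-D3(BJ)/def2-SVP in the gas phase, in electronic energy, above the reactant at its lowest located minimum. I write that down as my reference and move on. I go through the other levels one at a time, beginning with the one on the same basis set as the geometry's own level. A single point there yields a barrier of 13.6 kcal/mol at PBE0-D3(BJ)/def2-SVP//B3LYP-D3(BJ)/def2-SVP in the gas phase, in electronic energy, above the reactant at its lowest located minimum. Now I turn to the two levels on the other basis set. The first of them yields a barrier of 13.0 kcal/mol at M06-2X/def2-TZVP//B3LYP-D3(BJ)/def2-SVP in the gas phase, in electronic energy, above the reactant at its lowest located minimum. The second comes out with a barrier of 13.2 kcal/mol at ωB97M-V/def2-TZVP//B3LYP-D3(BJ)/def2-SVP in the gas phase, in electronic energy, above the reactant at its lowest located minimum.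

Now the other end of the path. Where does the product lie against the reactant? The geometry's own level gives a -31.6 kcal/mol reaction energy at B3LYP-D3(BJ)/def2-SVP in the gas phase, in electronic energy, between the reactant and the product, each at its lowest located minimum. I hold to my order of levels. Next I note a -31.5 kcal/mol reaction energy at PBE0-D3(BJ)/def2-SVP//B3LYP-D3(BJ)/def2-SVP in the gas phase, in electronic energy, between the reactant and the product, each at its lowest located minimum. Then comes a -34.7 kcal/mol reaction energy at M06-2X/def2-TZVP//B3LYP-D3(BJ)/def2-SVP in the gas phase, in electronic energy, between the reactant and the product, each at its lowest located minimum. The list closes with a -32.5 kcal/mol reaction energy at ωB97M-V/def2-TZVP//B3LYP-D3(BJ)/def2-SVP in the gas phase, in electronic energy, between the reactant and the product, each at its lowest located minimum.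

One question is left, and I return to the barriers in that same order. With B3LYP-D3(BJ)/def2-SVP as the reference, PBE0-D3(BJ)/def2-SVP//B3LYP-D3(BJ)/def2-SVP gives a barrier, counted from the reactant at its lowest located minimum, that is 1.4 kcal/mol lower, in electronic energy in the gas phase. Then, with B3LYP-D3(BJ)/def2-SVP as the reference, M06-2X/def2-TZVP//B3LYP-D3(BJ)/def2-SVP gives a barrier, counted from the reactant at its lowest located minimum, that is 2.0 kcal/mol lower, in electronic energy in the gas phase. And for the remaining level, with B3LYP-D3(BJ)/def2-SVP as the reference, ωB97M-V/def2-TZVP//B3LYP-D3(BJ)/def2-SVP gives a barrier, counted from the reactant at its lowest located minimum, that is 1.8 kcal/mol lower, in electronic energy in the gas phase.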